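Read from the structures of `O=C(C(F)(F)F)[C:2]#[N+:5][S-:6].CN(c1ccccc1)[C:4]#[N:9]>>CN(c1ccccc1)[c:4]1[s:6][n:5][c:2](C(=O)C(F)(F)F)[n:9]1`, the reacting atoms carry the following groups as drawn. In `O=C([C:2]#[N+:5][S-:6])C(F)(F)F`, C2 bears a carbonyl group whose carbon also holds a trifluoromethyl group. C2 is triple-bonded to N5, N5 has a formal positive charge, and the terminal atom S6 has a formal negative charge. In `CN([C:4]#[N:9])c1ccccc1`, C4 is bonded to an amine nitrogen that also holds a methyl group and a phenyl ring, and C4 is triple-bonded to N9, which has no further substituent. As drawn, from left to right, this step is a 1,3-dipolar cycloaddition of a nitrile sulfide to a cyano group.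

The product, `CN(c1ccccc1)[c:4]1[n:9][c:2](C(=O)C(F)(F)F)[n:5][s:6]1`, is a single neutral molecule that holds all the atoms of both reactants. Its central ring is five-membered and contains one sulfur, two nitrogens and two carbons. Two bonds are new on the product side, each linking an atom of one reactant to an atom of the other: C2-N9 joins the nitrile sulfide carbon to the cyano nitrogen, and S6-C4 joins the sulfur to the cyano carbon. C2 then lies between N5 and N9, and C4 between S6 and N9. C2-N5 and N9-C4, each a triple bond in its reactant, are ring bonds in the product, neither of them triple there. The formal charges on N5 and S6 are absent from the product as drawn. The drawing shows the two ends of the step and gives no sequence for C2-N9 and S6-C4.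

The energies are electronic, in the gas phase; reaction energies are differences between the separate, relaxed molecules of the two sides; the geometries come from B3LYP-D3(BJ)/def2-SVP and stay the same at both levels. This step's reaction energy is -60.9 kcal/mol at B3LYP-D3(BJ)/def2-SVP and -69.1 kcal/mol at ωB97M-V/def2-TZVP; that is a shift of -8.2 kcal/mol. Over 68 counted steps of this class, the median shift is -6.1 kcal/mol, with eight of ten between -7.8 kcal/mol and -3.8 kcal/mol; among those counted, this step lies under that span. Given a further step of the class, the class's rule gives that step's reaction energy at ωB97M-V/def2-TZVP as the one at B3LYP-D3(BJ)/def2-SVP less 6.1 kcal/mol; 2.3 kcal/mol is the margin (how far that span reaches from its median); that margin is on the change of level alone. Worked on this step, -60.9 kcal/mol less 6.1 kcal/mol makes -67.0 kcal/mol, against -69.1 kcal/mol at ωB97M-V/def2-TZVP, a gap of 2.1 kcal/mol, inside the margin; taken over unchanged, the value at B3LYP-D3(BJ)/def2-SVP would lie 8.2 kcal/mol from the one at ωB97M-V/def2-TZVP; since the margin is the span's longer side, a step beyond the end nearer the median can still lie inside it.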